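`c1c(NC(c2[c:2]([CH:9](C)C)[n:8]([n:7]n2)-[c:3]2[c:4]([F:6])ccc[cH:5]2)=O)nc2ccccc2c1`

Start with the atoms flanking N8-C3 in this triazole: `c1c(NC(c2[c:2]([CH:9](C)C)[n:8]([n:7]n2)-[c:3]2[c:4]([F:6])ccc[cH:5]2)=O)nc2ccccc2c1`. Next to the axis, C4 bears a fluorine, C5 bears a hydrogen, C2 bears a branched alkyl carbon and N7 is bare. No bond forms or breaks: this is the passage of two linked aromatic rings through one plane. The moving part is the fluorophenyl ring on N8, and the remaining triazole carbon carries an amide link to a quinoline ring. The source of both energies and geometries is OrbMol v2, which is a neural network potential. The forecast came first, from the drawing and the motion alone.

The forecaster began with the start and reasoned that the isopropyl group on C2 pushed the aryl ring well out of the triazole plane, at little cost, since conjugation across the nitrogen-aryl bond was weak. A residual gain from conjugation and a mild attraction between the ortho hydrogen and the N7 side were taken to hold the ring a little short of perpendicular. For the flat passage, the forecaster chose the route with the fluorine-bearing side beside N7 and the hydrogen-bearing side beside the isopropyl group, as it kept the fluorine away from the bulky group. H5 still had to press against that group, but H9 was pictured swinging toward the aryl ring with the methyls straddling away, which gave a hydrogen-hydrogen contact in place of a methyl clash. Electrostatic repulsion between the fluorine and the N7 lone pair was counted as a second penalty. The wide exterior angles of the five-membered ring, bending at C2 and N8, and recovered conjugation in the flat form were all set against the cost, and the forecaster settled on a moderate barrier.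

Now the calculated path. At the transition state C2 faces C5 and N7 faces C4. A second flat form, C2 beside C4, was left out. At the transition state the twist of one ring against the other comes to 11°; it is about 65° in the first minimum and about 65° in the second minimum. The forecast of 72° for the twist at the start was about 7° too wide. The dihedral angle C2-N8-C3-C4 measures 165° at the transition state. Where C2 passes C5, H9···H5 closes to 1.69 Å in the transition state. N8-C3 is 1.42 Å in the first minimum, 1.44 Å in the transition state and 1.42 Å in the second minimum. The angle C2-N8-C3 is 129° in the first minimum, 133° in the transition structure and 129° in the second minimum. The potential mimics ωB97M-V in def2-TZVPD. At the transition state, where N7 meets C4, N7···F6 is down to 2.52 Å. Energies are gas-phase electronic energy, measured from the first minimum. The path crosses a saddle point 15.3 kcal/mol above the start. The path began from a single initial conformer. The end lies at 0.0 kcal/mol against the start, which counts as level. The guess for the barrier, 7.0 kcal/mol, was 8.3 kcal/mol too low.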